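Which bonds change in `C=C[C:7]([CH:9]=[CH2:8])=[O:2].C1C[CH:6]=[CH:5]O1>>C=C[C:7]1=[CH:9][CH2:8][C@H:6]2CCO[C@H:5]2[O:2]1`, how far is the barrier of this step corrected between two kinds of energy, and what margin goes with a further step of its class?

The ring of atoms in which the bonds change has six members at the saddle point: O2, C7, C9, C8, C6 and C5. As drawn, from left to right, this step is a hetero-Diels-Alder reaction of a heterodiene with an alkene. The heterodiene is `C=C[C:7](=[O:2])[CH:9]=[CH2:8]`, a ketone whose carbonyl carbon C7 carries two vinyl groups: O2 is double-bonded to C7, and C7 is joined to C9, which is double-bonded to the methylene end C8. The other vinyl group on C7 stands outside the ring of reacting atoms. The alkene is `[CH:6]1=[CH:5]OCC1`, a five-membered ring with one oxygen. Its double bond lies between C6 and C5; C5 bears the ring oxygen and one hydrogen, and C6 bears a ring methylene and one hydrogen. C8-C6 forms and O2-C5 forms. C7-O2 drops to a single bond, C9-C7 rises to a double bond, C8-C9 drops to a single bond and C6-C5 drops to a single bond. The product has a new six-membered ring that shares C6-C5 with the five-membered ring, and C5 now bears two oxygens, O2 and the ring oxygen.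

In this class two molecules meet at the saddle point; level, geometries and harmonic frequencies: B3LYP-D3(BJ)/def2-SVP; ideal gases, 298.15 K, 1 atm each; barriers count from the separated molecules. Three terms lead from the electronic barrier to the free energy of activation: zero-point energy, thermal enthalpy, and minus the temperature times the entropy, each as a change. This step has an electronic barrier of 9.5 kcal/mol; in free energy it stands at 24.1 kcal/mol: a correction of +14.6 kcal/mol. Taken alone the entropy term amounts to +13.7 kcal/mol; joining two freely moving molecules into one unit at the saddle point trades translation and rotation for vibration. 153 steps counted for the class: a median correction of +14.6 kcal/mol, four in five between +13.8 kcal/mol and +15.5 kcal/mol; this step's correction lies inside that range. On a further step of the class add 14.6 kcal/mol to the electronic barrier and keep a margin of 0.9 kcal/mol: that held in at least four of five counted steps. Checked on this step itself: 24.1 kcal/mol from the rule, 24.1 kcal/mol from the calculation, a distance of 0.0 kcal/mol, inside the margin. B3LYP-D3(BJ)/def2-SVP puts this step's electronic barrier too low: on the same geometries ωB97M-V/def2-TZVP gives 16.5 kcal/mol.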